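Which bonds change when these two molecules join, and what sits at the atoms involved? Begin with the groups at the reacting atoms, as they are drawn here: `CO[c:3]1[cH:7][cH:4]o[cH:5]1.CNC(=O)[CH:1]=[CH2:2]>>CNC(=O)[C@H:1]1[C@H:4]2O[C@H:5]([C:3](OC)=[CH:7]2)[CH2:2]1`. As drawn, from left to right, this step is a Diels-Alder reaction.

The molecule on the left is a furan, a five-membered ring of four carbons and one oxygen, with a methoxy group on C3. C4 and C5 are the two ring carbons bonded to that oxygen. C5 is bonded directly to C3, whereas C4 is bonded to C7, which bears a hydrogen and links C4 to C3. The partner is an amide with a carbon-carbon double bond, C1-C2. C1 bears a hydrogen and the methylcarbamoyl group, whose nitrogen carries a methyl group and a hydrogen, and C2 is a methylene end.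

On the product side there is one molecule. Two new bonds form, C4-C1 and C5-C2. C1-C2 drops to a single bond, and C4-C7 and C3-C5 each drop to a single bond as well, while C7-C3 rises to a double bond. The carbons C1, C2, C5, C3, C7 and C4 make up a six-membered ring, and the oxygen bridges C4 and C5 across it.

By reaction energy is meant the difference between the separate, relaxed molecules of the two sides; one set of geometries, optimised at B3LYP-D3(BJ)/def2-SVP, serves both levels; electronic energies in the gas phase are used throughout. At B3LYP-D3(BJ)/def2-SVP this step's reaction energy is -19.0 kcal/mol; at B3LYP-D3(BJ)/def2-TZVP it is -13.5 kcal/mol, a shift of +5.5 kcal/mol. For this class (4,069 counted steps), the shift has a median of +7.6 kcal/mol, eight of ten from +5.0 kcal/mol to +8.9 kcal/mol; this step is among those counted and lies inside that span. For a further step of this class, the estimate of the reaction energy at B3LYP-D3(BJ)/def2-TZVP is the value at B3LYP-D3(BJ)/def2-SVP plus 7.6 kcal/mol, with a margin of 2.6 kcal/mol (how far that span reaches from its median); the margin is on the shift between the two levels alone, not on how accurate either level is. Worked on this step, -19.0 kcal/mol plus 7.6 kcal/mol makes -11.4 kcal/mol; at B3LYP-D3(BJ)/def2-TZVP the calculation gives -13.5 kcal/mol, 2.1 kcal/mol away, inside the margin. B3LYP-D3(BJ)/def2-TZVP puts this step's reaction energy too high: on the same geometries ωB97M-V/def2-TZVP gives -22.5 kcal/mol.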